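Can you walk me through `C[C:5]#[N+:2][CH2-:1].C[C:8](C)=[CH:9]C1CC1>>C[C:5]1=[N:2][CH2:1][C:8](C)(C)[C@@H:9]1C1CC1`, from the two partners on the left to the ring on the right?

Begin with the bonds that have to be made. C5-C9 forms, C1-C8 forms, and no bond breaks as drawn. C9-C8 drops to a single bond. C1-N2 is drawn as a single bond on both sides.

Now read the partners atom by atom. In the first one, C1 is a methylene end with a formal negative charge, N2 bears a formal positive charge, and C5 carries a methyl group. The carbon-nitrogen triple bond of this partner is a carbon-nitrogen double bond on the right side. In the second partner, C8 bears two methyl groups, while C9 bears a hydrogen and a cyclopropyl group. The chain from C1 through N2 to C5 becomes one side of the new ring, and C8 and C9 become the other. The product is drawn with a five-membered ring that holds one nitrogen, and the formal charges are gone. C9 is a stereocentre in the drawing of the product.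

As drawn, from left to right, this step is a 1,3-dipolar cycloaddition of a nitrile ylide to an alkene.

To read the numbers that come, two conventions are needed. Here the level is B3LYP-D3(BJ)/def2-SVP in the gas phase, energies are told in electronic energy and a barrier is measured from the complex of the two partners, save where something else is named. The bond orders are of Wiberg's kind, in the IAO basis.

Take the distance from C5 to C9 and the distance from C1 to C8, and follow both along the path. 24% into the stretch of the path in which the bonds change, the electronic energy at B3LYP-D3(BJ)/def2-SVP in the gas phase stands at 11.3 kcal/mol above the complex of the two partners; C5-C9 is 2.52 Å long (bond order 0.13), C1-C8 is 2.66 Å long (0.13).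

How high is the barrier? The calculation gives a 12.3 kcal/mol barrier at B3LYP-D3(BJ)/def2-SVP in the gas phase, in electronic energy, above the complex of the two partners. Right beside it stands a 14.1 kcal/mol barrier at ωB97M-V/def2-TZVP//B3LYP-D3(BJ)/def2-SVP in the gas phase, in electronic energy, above the complex of the two partners.

Where on the path does the transition state lie? The transition state comes at 35% of the stretch of the path in which the bonds change. How far have the two forming bonds changed at that point? At the transition state the two forming bonds stand, on average, at 24% of their change in bond order; under 40% counts as early and over 60% as late, so it is early; the per cent of the stretch measures something else, the place on the way. The path runs in one stage.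

Turn back now to C5-C9 and C1-C8. 76% into the stretch of the path in which the bonds change, the electronic energy at B3LYP-D3(BJ)/def2-SVP in the gas phase stands at 16.4 kcal/mol below the complex of the two partners; C5-C9 is 1.99 Å long (bond order 0.75), C1-C8 is 1.94 Å long (0.79). From the point at 76% of that stretch the energy has 47.2 kcal/mol yet to fall to the minimum at the product end of the path. The step comes out with a reaction energy of -63.6 kcal/mol at B3LYP-D3(BJ)/def2-SVP in the gas phase, in electronic energy, between the minima at the two ends of the path. This step's reaction energy is better taken from ωB97M-V/def2-TZVP, which on the same geometries gives -72.8 kcal/mol.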